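The question is which molecules meet in the step below, which bonds are new on the product side, which are gone, and what correction its reaction energy takes. As drawn, the step is `C[CH:9]=[N+:8]=[N-:3].CCS(=O)(=O)[C:1]#[N:5]>>CCS(=O)(=O)[C:1]1=[N:5][N:3]=[N:8][C@H:9]1C`, with a methyl group and a hydrogen on the diazo carbon C9 and an ethylsulfonyl group on the cyano carbon C1. The step drawn here, read from left to right, is a 1,3-dipolar cycloaddition of a diazo compound to a cyano group. On the reactant side stand two separate molecules. The first, `C[CH:9]=[N+:8]=[N-:3]`, is diazoethane, a chain of C9, N8 and N3 in which C9 is double-bonded to N8, N8 carries a formal positive charge and the terminal N3 a formal negative charge. The second, `CCS(=O)(=O)[C:1]#[N:5]`, is a sulfonyl cyanide whose C1 and N5 are joined by a triple bond. On the product side stands one molecule, `CCS(=O)(=O)[C:1]1=[N:5][N:3]=[N:8][C@H:9]1C`, with a ring of five atoms: the carbons C1 and C9 and the three nitrogens N5, N3 and N8 in a row. Every atom of both reactants stands in this product, with none split off. Two bonds form: C9-C1 joins the diazo carbon to the cyano carbon, and N3-N5 joins the terminal diazo nitrogen to the cyano nitrogen. C9-N8 drops to a single bond. The triple bond C1-N5 is a double bond in the product. The formal charges on N8 and N3 are gone. C9 is a stereocentre in the product, drawn with one configuration. The class is one in which two molecules become one; the level is B3LYP-D3(BJ)/def2-SVP in the gas phase, for geometries and harmonic frequencies too; a reaction energy here is the product side's energy less the reactant side's, taken between the separate, relaxed molecules of the two sides. A correction of +4.1 kcal/mol leads from this step's reaction energy of -26.7 kcal/mol in electronic energy to -22.6 kcal/mol with zero-point energy. Zero-point energy is what vibrations hold even at absolute zero; where two molecules join, part of their translation and rotation turns into new vibrations, which add to the product side's zero-point energy. Over 22,029 computed steps of every class in which two molecules become one (up to 28 non-hydrogen atoms), the correction has a median of +4.5 kcal/mol, and four in five lie between +3.4 kcal/mol and +5.6 kcal/mol; where no class is known, add 4.5 kcal/mol to the electronic reaction energy and keep a margin of 1.1 kcal/mol. That margin comes from the classes counted, most of them cycloadditions, and holds less often outside them. In this class by itself 63 steps are counted: a median correction of +4.0 kcal/mol, with four in five from +3.2 kcal/mol to +4.6 kcal/mol; the step told here stands inside that range. The class's rule gives a further step's reaction energy with zero-point energy as its electronic reaction energy plus 4.0 kcal/mol, give or take 0.8 kcal/mol (how far that range reaches from its median); a margin here is on the correction alone, not on the reaction energy's own accuracy. For this step the count of molecules alone leads to -22.2 kcal/mol, the calculation to -22.6 kcal/mol: a gap of 0.4 kcal/mol, inside the count's margin of 1.1 kcal/mol. The class's rule yields -26.7 kcal/mol plus 4.0 kcal/mol, that is -22.7 kcal/mol, and leaves 0.1 kcal/mol to the computed -22.6 kcal/mol: inside the class's margin of 0.8 kcal/mol; the nearer estimate is the class's.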